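The one bond that has to be made in `CCCc1cc(C)[n:7][c:9]([N:1]=[N+:8]=[N-:4])c1>>CCCc1cc(C)[n:7]2[c:9](c1)[n:1][n:8][n:4]2` is N7-N4, and no bond is drawn as breaking. The step drawn here, read from left to right, is an azide-tetrazole ring closure. N7 is the ring nitrogen of the reactant, and its neighbour C9 carries the chain of three nitrogens N1, N8 and N4, with N4 at the free end. The ring carbon opposite N7 bears a propyl group, and the other ring carbon next to N7 bears a methyl group. As drawn in the reactant, N8 carries the formal positive charge and N4 the formal negative charge. N7 has two ring neighbours there, C9 and the carbon with the methyl group; in the product N4 stands beside them as its third neighbour. N1 keeps C9 and N8 as neighbours in both structures, and N8 keeps N1 and N4. Closing N7-N4 joins the free end of the chain to the ring nitrogen, so N7 and C9 come to stand in both rings of the product. The reactant as drawn has a single ring; the product has a five-membered ring with four nitrogens fused to the six-membered ring.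

In what follows, energies are given in electronic energy at B3LYP-D3(BJ)/def2-SVP in the gas phase and a barrier is counted from the minimum at the reactant end of the path, unless something else is named. By bond order is meant the Wiberg bond order in the IAO basis, by charge the IAO charge. The path has a single stage. The pair to watch is N7 and N4. The point at 2% of the stretch of the path in which the bonds change has an electronic energy at B3LYP-D3(BJ)/def2-SVP in the gas phase of 13.7 kcal/mol above the minimum at the reactant end of the path, with 2.45 Å for N7-N4 (bond order 0.09). Where on the way to the N7-N4 bond does the transition state lie? 46% of the stretch of the path in which the bonds change lies before the transition state. How high is the barrier to closing N7-N4? The climb comes out as a barrier of 19.6 kcal/mol at B3LYP-D3(BJ)/def2-SVP in the gas phase, in electronic energy, above the minimum at the reactant end of the path. Beside it stands a barrier of 19.4 kcal/mol at ωB97M-V/def2-TZVP//B3LYP-D3(BJ)/def2-SVP in the gas phase, in electronic energy, above the minimum at the reactant end of the path. Is the transition state of this N7-N4 closure early or late? Judged by how far the bond change has come at the transition state, 35% (under 40% early, over 60% late), the transition state is early; the per cent of the stretch says where it lies on the way, which is another measure. Where along the stretch does the change in N7-N4 reach its midpoint? N7-N4 reaches half of its change at 60% of the stretch of the path in which the bonds change. Further along, the pair to read is again N7 and N4. The point at 77% of the stretch of the path in which the bonds change has an electronic energy at B3LYP-D3(BJ)/def2-SVP in the gas phase of 13.8 kcal/mol above the minimum at the reactant end of the path, with 1.66 Å for N7-N4 (bond order 0.84). The point at 77% of that stretch is not the path's end: its energy stands 14.4 kcal/mol above the minimum at the product end of the path. The calculation gives a -0.6 kcal/mol reaction energy at B3LYP-D3(BJ)/def2-SVP in the gas phase, in electronic energy, between the minima at the two ends of the path.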